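I start with what is drawn. The reactant is `[H]/N=[C:2]1/O[NH:8][C:1](=O)[CH:6]1C`. It is a five-membered ring. Going round it I meet a ring oxygen, then N8 with its hydrogen, then C1 with a carbonyl oxygen, then C6 with a methyl group and a hydrogen, then C2. C2 carries an exocyclic imine nitrogen and is joined to the ring oxygen.

Now the products. One is `C[CH:6]=[C:1]=O`, built from C6, C1, the carbonyl oxygen and the methyl group. The other is `[H]/N=[C:2]1/O[NH:8]1`, a three-membered ring of C2, the ring oxygen and N8, with the imine still on C2.

I list the bonds. N8-C2 forms. C6-C2 breaks. N8-C1 breaks. C6-C1 rises to a double bond. The reacting atoms C1, C6, C2 and N8 make a ring of four atoms at the transition state.

What would one say from the drawings alone? The forecaster reasoned that an unstressed five-membered ring is traded for a high-energy cumulene and a very tense small ring. It thought that nothing in the reactant helps the transition state strongly, and it reasoned that the donation from N8 into the neighbouring carbonyl group is given up on the way. The forecaster expected a very large barrier for these reasons. It also expected a late transition state that looks like the products. On the sequence, the forecaster thought that the stretching of C6-C2 would be the easiest opening move. The closure of N8 onto C2 was expected to be the costliest event and to come only once the carbon skeleton had largely separated. The forecaster pictured two stages through one transition state, with fragmentation expected ahead of ring closure.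

Now I walk the path. I need conventions for that. On energies, barriers are counted from the minimum at the reactant end of the path; unless something else is named they are given in electronic energy, in the gas phase, at B3LYP-D3(BJ)/def2-SVP. On bonds, bond orders are Wiberg bond orders in the IAO basis.

I pick a point on the way up and look at all three bonds around N8 and C2. The calculation finds that 26% into the stretch of the path in which the bonds change, the electronic energy at B3LYP-D3(BJ)/def2-SVP in the gas phase stands at 60.2 kcal/mol above the minimum at the reactant end of the path; N8-C2 is 1.84 Å long (bond order 0.18), C6-C2 is 1.55 Å long (0.92), N8-C1 is 1.67 Å long (0.79).

Next I want the top. Where is it? In the computed path the transition state lies at 61% of the stretch of the path in which the bonds change. On its position: the blind forecast that the transition state would be late holds: judged by how far the bond changes have come, the transition state is late.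

How high is it? The climb comes out as a 97.7 kcal/mol barrier in electronic energy above the minimum at the reactant end of the path at B3LYP-D3(BJ)/def2-SVP in the gas phase. Beside it, the second level gives a 96.5 kcal/mol barrier in electronic energy above the minimum at the reactant end of the path at ωB97M-V/def2-TZVP//B3LYP-D3(BJ)/def2-SVP in the gas phase. As for the height, the blind forecast of 60.0 kcal/mol for the barrier in electronic energy above the minimum at the reactant end of the path at B3LYP-D3(BJ)/def2-SVP in the gas phase was 37.7 kcal/mol too low.

Which bond moves when? I take the carbon-carbon bond against each of its partners. By the computed bond orders, along the path N8-C1 changes before C6-C2. The blind forecast that C6-C2 would change before N8-C2 along the path does not hold: along the path N8-C2 changes before C6-C2.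

Is there a pause anywhere along the way? The forecast that the path would run in two stages does not hold: the path has a single stage.

I finish at the product end and check where the two fragments stand. There, 100% into the stretch of the path in which the bonds change, the electronic energy at B3LYP-D3(BJ)/def2-SVP in the gas phase stands at 78.3 kcal/mol above the minimum at the reactant end of the path; N8-C2 is 1.41 Å long (bond order 0.94), C6-C2 is 2.32 Å long (0.10), N8-C1 is 2.63 Å long (0.02).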